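`N[C@H:2]([C:4]#[N:6])[CH2:10][OH:12]>>[O:12]=[CH2:10].N[CH:2]=[C:4]=[NH:6]` is the first reaction and `c1cc([NH2:1])[nH:3]c1>>c1c[c-]([NH3+:1])[n:3]c1` is the second reaction. They share no molecule, and each starts from one molecule alone.

What goes into the first reaction? The reactant is `N[C@H:2]([C:4]#[N:6])[CH2:10][OH:12]`. Its central carbon, C2, bears four different things: a hydrogen, an amino group, a cyano group made of C4 and N6, and a hydroxymethyl group made of C10, O12 and the hydroxyl hydrogen H12. C2 is drawn as a stereocentre. All atoms are drawn free of formal charge.

Which bonds change there? H12 leaves the oxygen and goes to the nitrogen of the cyano group: O12-H12 breaks and N6-H12 forms. The hydroxymethyl carbon is cut from the centre of the molecule: C2-C10 breaks. Two bonds break and one forms. C10-O12 rises to a double bond, and C2-C4 rises to a double bond. The triple bond of the cyano group is drawn as a double bond in the product. At the transition state the reacting atoms form a ring of six atoms: H12, O12, C10, C2, C4 and N6.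

What is there at the end that was not there at the start? Two molecules. `[O:12]=[CH2:10]` is formaldehyde, built from C10 and O12. `N[CH:2]=[C:4]=[NH:6]` keeps the amino group on C2 and has two double bonds in a row, one from C2 to C4 and one from C4 to N6, with H12 on the terminal nitrogen. C2 now has three neighbours and no stereo mark.

How high is the barrier, and in which kind of energy is it told? Each barrier is counted from the minimum at the reactant end of the path; all stand at ωB97M-V/def2-TZVP on geometries from B3LYP-D3(BJ)/def2-SVP in the gas phase. Temperature 298.15 K; zero-point and thermal terms from the frequencies at B3LYP-D3(BJ)/def2-SVP. The first reaction's barrier in kcal/mol: electronic energy 53.5; with zero-point energy 48.7; enthalpy 48.5; free energy (harmonic, 1 atm) 49.0; free energy (low modes after Grimme, 1 M) 49.0.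

What goes into the second reaction? The reactant is `c1cc([NH2:1])[nH:3]c1`, a ring of five atoms, four carbons and one nitrogen. The ring nitrogen is N3, and it bears H3. The ring carbon next to N3 bears an amino group, whose nitrogen is N1. N1 and N3 are both joined to that one carbon.

Which bonds change here? Two: N3-H3 breaks and N1-H3 forms. The hydrogen moves from the nitrogen in the ring to the nitrogen outside it, past the one carbon that stands between them. Every bond between two heavy atoms stays in place, and the ring stays a ring of five.

What is there at the end? Still one molecule, `c1c[c-]([NH3+:1])[n:3]c1`. N1 now holds three hydrogens and is drawn with a formal positive charge. The ring carbon that bears it is drawn with a formal negative charge, and N3 has no hydrogen. The two charges cancel over the whole molecule.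

How high is this barrier in the same five kinds of energy? For the second reaction, in kcal/mol: 52.5 in electronic energy, 49.6 with zero-point energy, 49.1 as an enthalpy, 50.8 as a free energy (harmonic, 1 atm), 50.2 as a free energy (low modes after Grimme, 1 M).

Where are the two alike, and where not, going by the drawings? In both, a hydrogen ends on a nitrogen that did not hold it at the start. In the first reaction that hydrogen comes from an oxygen, in the second reaction from another nitrogen. The first reaction cuts a carbon-carbon bond and redraws three bonds among its heavy atoms; the second reaction leaves its skeleton untouched. The products of the first reaction are drawn free of formal charge, while the product of the second reaction has two charges of opposite sign. A stereocentre is drawn in the reactant of the first reaction alone. Side by side, the first reaction's one reactant molecule ends as two molecules, the second reaction's stays one; in both a hydrogen is among the atoms whose bonds form or break.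

What does zero-point energy do to the two barriers? In the calculation, zero-point energy shifts the first reaction's barrier by -4.8 kcal/mol and the second reaction's by -2.9 kcal/mol; 1.9 kcal/mol lies between the two steps, and the lower one is the first reaction's.

And the step from enthalpy to free energy? Here the computed terms say that from enthalpy to free energy (harmonic, 1 atm) the second reaction's barrier shifts by +1.7 kcal/mol and the first reaction's by +0.5 kcal/mol; 1.2 kcal/mol lies between the two steps, and the higher one is the second reaction's.

How do the two zero-point steps stand among other computed reactions of their kinds? For the one, the first reaction's zero-point step, -4.8 kcal/mol, lies between the first and the last tenth of the 1,588 computed reactions in which one molecule ends as more: median -4.2 kcal/mol, first and last tenth -6.1 kcal/mol and -2.3 kcal/mol. For the other, the second reaction's zero-point step, -2.9 kcal/mol, lies between the first and the last tenth of the 5,363 computed reactions in which one molecule stays one: median -2.2 kcal/mol, first and last tenth -3.9 kcal/mol and -0.9 kcal/mol.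

What does the change of standard state do? Moving the standard state from 1 atm to 1 M leaves both free-energy barriers as they are: in each reaction one species goes in and one saddle point comes out.

Which barrier stands above the other, and in which kind of energy? Set against each other, in electronic energy the first reaction's barrier is the higher by 1.0 kcal/mol; in free energy (low modes after Grimme, 1 M) the second reaction's is, by 1.2 kcal/mol: the order has turned round.

How often does a pair of this kind behave this way? On the zero-point step, as in 73 of 100 pairs of this kind, the reaction whose molecule ends as more has the lower zero-point step.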